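Start at the reactant end of the path, with the two molecules as drawn, and take nothing from them on trust. The step is `Fc1ccccc1[C:1]#[CH:7].Cl[B:5](Cl)[Cl:3]>>Fc1ccccc1/[C:1](=[CH:7]/[Cl:3])[B:5](Cl)Cl`. On the left stands the alkyne `Fc1ccccc1[C:1]#[CH:7]`: C1 carries the fluorinated benzene ring, C7 carries the terminal hydrogen, and a triple bond joins the two. Beside it stands `Cl[B:5](Cl)[Cl:3]`, in which B5 holds three chlorine atoms, one of them labelled Cl3. On the right, `Fc1ccccc1/[C:1](=[CH:7]/[Cl:3])[B:5](Cl)Cl` has B5 on C1 and Cl3 on C7, and the link between C1 and C7 is drawn double. The step drawn here, read from left to right, is a haloboration of an alkyne, boron and the halogen adding to one side over four centres.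

Read off the drawing, the account is short: C1-B5 forms, C7-Cl3 forms, B5-Cl3 breaks. Four atoms carry every drawn change: C1, C7, B5 and Cl3. The hydrogen on C7 and the ring on C1 stay where they are, and the two other chlorine atoms stay on B5. The drawing leaves open every quantity a sceptic wants checked, and each answer below comes from the calculation, on these terms: here the level is B3LYP-D3(BJ)/def2-SVP in the gas phase, energies are told in electronic energy and a barrier is measured from the complex of the two partners, save where something else is named, and bond orders are Wiberg bond orders in the IAO basis and charges are IAO charges.

Start with the atoms at issue. What separates B5 from C1, and Cl3 from C7, at the opening of the stretch? 1% of the way along the stretch of the path in which the bonds change, the electronic energy at B3LYP-D3(BJ)/def2-SVP in the gas phase lies 11.1 kcal/mol above the complex of the two partners; C1-B5 measures 2.53 Å (bond order 0.10), C7-Cl3 measures 2.91 Å (0.00), B5-Cl3 measures 1.77 Å (1.13).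

Next, the saddle point. Where on the way does it lie? 44% of the stretch of the path in which the bonds change lies before the transition state. How high does it stand? The climb comes to a barrier of 19.8 kcal/mol at B3LYP-D3(BJ)/def2-SVP in the gas phase, in electronic energy, above the complex of the two partners, with a barrier of 21.4 kcal/mol at ωB97M-V/def2-TZVP//B3LYP-D3(BJ)/def2-SVP in the gas phase, in electronic energy, above the complex of the two partners right beside it. How far have C1-B5, C7-Cl3 and B5-Cl3 moved at that saddle point? At the transition state the three forming and breaking bonds stand, on average, at 38% of their change in bond order; under 40% counts as early and over 60% as late, so it is early; the per cent of the stretch measures something else, the place on the way.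

Do these bonds change together or one after the other? Along the path C7-Cl3 lags behind C1-B5, and along the path B5-Cl3 lags behind C1-B5. Along the path the bonds change in one stage. And what of the two bonds at Cl3? Along the path C7-Cl3 and B5-Cl3 change together. Where does each bond pass its midpoint? C1-B5 is half changed at 33% of the stretch of the path in which the bonds change, C7-Cl3 is half changed at 58% of that stretch, and B5-Cl3 is half changed at 62% of that stretch.

Now press on Cl3 once more, past the saddle point: which of its two bonds, C7-Cl3 or B5-Cl3, carries the larger order? 75% of the way along the stretch of the path in which the bonds change, the electronic energy at B3LYP-D3(BJ)/def2-SVP in the gas phase lies 6.1 kcal/mol above the complex of the two partners; C1-B5 measures 1.57 Å (bond order 0.89), C7-Cl3 measures 1.91 Å (0.88), B5-Cl3 measures 2.21 Å (0.42).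

From the point at 75% of that stretch the energy has 17.8 kcal/mol yet to fall to the minimum at the product end of the path. The step as a whole comes out with a reaction energy of -11.7 kcal/mol at B3LYP-D3(BJ)/def2-SVP in the gas phase, in electronic energy, between the minima at the two ends of the path.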